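Which groups sit on and next to the reacting atoms can be read straight off the drawing: `Clc1ccccc1[C:2]#[N+:8][S-:5].CC(C)(C)[C:1]#[CH:3]>>CC(C)(C)[c:1]1[s:5][n:8][c:2](-c2ccccc2Cl)[cH:3]1`. As drawn, from left to right, this step is a 1,3-dipolar cycloaddition of a nitrile sulfide to an alkyne.

The nitrile sulfide `[S-:5][N+:8]#[C:2]c1ccccc1Cl` is a chain of three atoms: C2, N8 and S5. C2 is triple-bonded to N8 and carries a benzene ring, which has a chlorine on the ring carbon next to the one bonded to C2. N8 bears the formal plus charge and has two neighbours, C2 and S5. S5 bears the formal minus charge and has N8 as its one neighbour.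

The alkyne `[CH:3]#[C:1]C(C)(C)C` brings two reacting carbons joined by a triple bond. C1 carries a tert-butyl group, a carbon with three methyl groups on it. C3 is the end of the chain and carries one hydrogen.

The drawing pairs these ends in one way. C2, with its chlorophenyl ring, meets C3, with its hydrogen, and C2-C3 forms. S5 meets C1, with its tert-butyl group, and S5-C1 forms. That makes two new bonds, and the drawing marks none as broken. C2-N8 and C3-C1, both triple on the left, stand as bonds of the new ring on the right. The chlorophenyl ring and the tert-butyl group keep all their own bonds.

The product `CC(C)(C)[c:1]1[cH:3][c:2](-c2ccccc2Cl)[n:8][s:5]1` has a new five-membered ring of C1, S5, N8, C2 and C3, drawn with no formal charges. In it, C1 bears the tert-butyl group, C2 the chlorophenyl ring and C3 its hydrogen.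

Both barriers are electronic energies in the gas phase, counted from the separated molecules, on geometries from B3LYP-D3(BJ)/def2-SVP. 13.3 kcal/mol at M06-2X/def2-TZVP, 11.5 kcal/mol at ωB97M-V/def2-TZVP: this step's barrier moves by -1.8 kcal/mol between the two. Over 298 steps of the class, computed alike, that change has a median of -1.8 kcal/mol; its middle eight tenths run from -2.5 kcal/mol to -1.2 kcal/mol: this step lies inside that span. For a next step of this class computed alike: add the class's median to the barrier at M06-2X/def2-TZVP and allow for 0.7 kcal/mol: so near the sum came to the barrier at ωB97M-V/def2-TZVP in eight of ten or more of these steps. Tried on this step: 11.5 kcal/mol expected, 11.5 kcal/mol found at ωB97M-V/def2-TZVP: off by 0.0 kcal/mol, inside the allowance.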